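What could the forecaster see, and what was hidden from it? It saw the two drawn molecules, the list of bonds that change, and the question. It saw no energy, no length and no bond order. The starting structures are `C[C:9](C)=[CH:8][NH2:5]` and `C[C:2]#[N:6]`, and partner A is `C[C:9](C)=[CH:8][NH2:5]`, which bears H5, N5, C8 and C9, and partner B is `C[C:2]#[N:6]`, which bears C2 and N6. The drawn product is `[H]/[N:5]=[CH:8]\[C:9](C)(C)/[C:2](C)=[N:6]\[H]`. From the drawings alone the bookkeeping is plain. C9-C2 forms. N6-H5 forms. N5-H5 breaks. The reacting atoms H5, N5, C8, C9, C2 and N6 close a ring of six atoms at the transition state.

How did the forecaster get from there to a barrier? The forecaster pictured a single cyclic motion in which the carbon attacks while the hydrogen crosses the ring. It reasoned that the two methyl groups on the attacking carbon would add something to the barrier. It thought that the methyl group on the nitrile carbon would make partner B a poorer electrophile. In the forecaster's view a nitrile should be a sluggish partner for such a reaction. Against this, the forecaster argued that a hydrogen leaving nitrogen should move with greater ease than one leaving carbon. The forecaster concluded that the barrier would be high but still accessible.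

And the geometry? The forecaster assumed that reactants and product would have bonds of comparable strength. It reasoned that the two nitrogens should be alike in basicity (a mistake, since a nitrile nitrogen is far less basic than the amino nitrogen of an enamine), so the hydrogen was expected close to midway between them. The departing bond was expected to be slightly the shorter of the two bonds to hydrogen. On position, the forecaster concluded that the transition state would be central.

What has to be known next is where the hydrogen actually stands at the saddle point. A reference is needed for the bond that is given up: the optimised path starts with an N5-H5 distance of 1.02 Å at the reactant end of the path. At the top of the path the calculation finds an N5-H5 distance of 1.33 Å at the transition state. For this departing bond, the forecast of 1.28 Å for N5-H5 is 0.05 Å shorter than the calculated value and counts as a hit. The other side of the hydrogen is the next thing to ask about. The optimised saddle point has an N6-H5 distance of 1.26 Å, against an N6-H5 distance of 1.03 Å at the product end of the path. The blind forecast of 1.32 Å for N6-H5 at the transition state is 0.06 Å longer than the calculated value and counts as a hit. Set side by side, N5-H5 at the transition state, 1.33 Å, is longer than N6-H5, 1.26 Å. The forecast that the departing bond would be slightly the shorter of the two therefore does not hold. The carbon-carbon contact completes the ring, with a C9-C2 distance of 2.21 Å at the transition state and a C9-C2 distance of 1.55 Å at the product end of the path.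

Lengths say where the atoms are; how far has the bonding itself changed? A convention comes in here: bond orders are Wiberg bond orders in the IAO basis and charges are IAO charges, at B3LYP-D3(BJ)/def2-SVP. Bond by bond, C9-C2 has covered 37% of the way to its product bond order at the transition state, and N6-H5 has covered 54% of the way to its product bond order. For the bond that is given up, N5-H5 has covered 57% of the way to its product bond order. Over all of them, the three forming and breaking bonds have made 49% of their change in bond order on average. Is there any pause on the way? In the calculation, along the path the bonds change in one stage. As to where the saddle point lies between the two ends, the blind forecast that the transition state would be central holds: the saddle point is central.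

How high is the climb, and what is it made of? Another convention is needed: energies are given in electronic energy at ωB97M-V/def2-TZVP//B3LYP-D3(BJ)/def2-SVP in the gas phase, unless something else is named, and a barrier is counted from the separated molecules. At the level of the geometry the cost can be taken apart, and the 45.5 kcal/mol of electronic energy to distort partner A, the 14.8 kcal/mol of electronic energy to distort partner B and the electronic interaction energy of -32.4 kcal/mol between them add up to the barrier of 27.9 kcal/mol in electronic energy above the separated molecules at B3LYP-D3(BJ)/def2-SVP in the gas phase. Between the two partners, the electronic distortion energy of partner A at B3LYP-D3(BJ)/def2-SVP in the gas phase, 45.5 kcal/mol, is larger than that of partner B, 14.8 kcal/mol. The remaining question is the barrier at the level that the text's energies are quoted in. There the calculation yields a barrier in electronic energy above the separated molecules at ωB97M-V/def2-TZVP//B3LYP-D3(BJ)/def2-SVP in the gas phase that comes to 36.2 kcal/mol. Against that number, the blind forecast of 35.0 kcal/mol for the barrier in electronic energy above the separated molecules at ωB97M-V/def2-TZVP//B3LYP-D3(BJ)/def2-SVP in the gas phase lies 1.2 kcal/mol under the calculated value and counts as a hit.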